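The forecaster thought at once of hydrogen transfers from unactivated carbon-hydrogen bonds to a carbon-carbon double bond, and it reasoned that the barriers of that family should be the yardstick here.

I want the structures in front of me before I retell the rest. The reactants are `N=[C:5]=[CH2:6]` and `C[CH:9](N)[CH:1](C)C`. I read the small one. C5 is double bonded to nitrogen on one side and to C6 on the other. C6 is a methylene end. I read the amine. C9 bears H9, an amino group and a methyl group. C1 bears H1 and two methyl groups. C9 and C1 are bonded to each other. The products are `[H]/N=[CH:5]/[CH3:6]` and `C[C:9](N)=[C:1](C)C`. I do the bookkeeping and commit to it. C9-H9 breaks. C1-H1 breaks. C6-H9 forms. C5-H1 forms. C9-C1 rises to a double bond. C6-C5 drops to a single bond. The reacting atoms form a ring of six atoms at the transition state: C9, H9, C6, C5, H1, C1.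

Back to the forecast. The forecaster reasoned that several things should pull the barrier down from the yardstick. It reasoned that the cumulated double bonds made the hydrogen acceptor high in energy. Adding hydrogen to it should therefore release more energy than adding it to a simple alkene. It thought that the donor would give a tetrasubstituted alkene next to an amino group, and that such an alkene would be cheap to form. From both points it expected an exothermic step. It also expected attraction between the two fragments to lower the barrier. The forecaster concluded that the barrier should lie just under the yardstick's range.

Then the geometry. The forecaster expected H9 to remain closer to C9 than to C6. It guessed a stretched C9-H9 that would still be the shorter of the two distances to H9. It reasoned that an exothermic step should look that way. From the exothermicity and the shorter donor bond the forecaster concluded that the transition state would be early.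

The RGD1 data set reports no path followed from this saddle point at a DFT level; it assigned the saddle point to this reaction with a trained classifier. The saddle point and the energies are the set's: electronic energies at B3LYP-D3/TZVP in the gas phase, each side as the set optimised it, each molecule on its own. Ours, at B3LYP-D3(BJ)/def2-SVP on the set's geometries, are the bond orders (Wiberg, IAO basis) and the IAO charges.

I take H9 and look at both of its contacts. The optimised saddle point has C9-H9 at 1.43 Å at the transition state. The forecast of 1.32 Å for C9-H9 came out 0.11 Å too short, which counts as a hit. On the C6 side of H9 I find C6-H9 at 1.33 Å. As to that new bond, the forecast of 1.48 Å for C6-H9 came out 0.15 Å too long, which counts as a hit. Still, the guess that H9 would remain closer to C9 than to C6 does not hold.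

The other hydrogen is H1. There the geometry shows C1-H1 at 1.25 Å and C5-H1 at 1.54 Å.

Lengths are one view. I ask next how far each bond has come in bond order. For the H9 pair: C9-H9 has made 58% of its change in bond order, and C6-H9 has made 57% of its change in bond order. For the H1 pair: C1-H1 has made 36% of its change in bond order, and C5-H1 has made 34% of its change in bond order. Between the two breaking bonds, C9-H9 is further along than C1-H1 at the transition state. Between the two forming bonds, at the transition state, C5-H1 is less advanced than C6-H9. The carbon skeleton carries a bond order of 1.18 for C9-C1 at the transition state and a bond order of 1.31 for C6-C5. The measure over all of them is a synchronicity of 0.84 at the transition state. On average the four forming and breaking bonds stand at 46% of their change in bond order at the transition state. On the look of the transition state, the blind forecast that the transition state would be early does not hold: this is a central transition state.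

Now the energies, one at a time. The step comes with a -9.5 kcal/mol reaction energy. The way back has a reverse barrier above the separate products that comes to 62.4 kcal/mol. In the forward direction the calculation gives a 52.9 kcal/mol barrier above the separate reactants. The blind forecast of 43.0 kcal/mol for the barrier came out 9.9 kcal/mol too low.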